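`FC(F)(F)[C+]([CH:2]=[CH2:7])[C:1](F)=[CH2:9]`

Which bonds do you have to make and break among C7, C9, C2 and C1 in `FC(F)(F)[C+]([CH:2]=[CH2:7])[C:1](F)=[CH2:9]>>FC(F)(F)C1=[C:1](F)[CH2:9][CH2:7][CH+:2]1`? As drawn, from left to right, this step is a 4 pi electrocyclic ring closure of a pentadienyl cation. Take the reactant, `[CH2:7]=[CH:2][C+]([C:1](=[CH2:9])F)C(F)(F)F`, and read along its backbone. You have a chain of five carbons: C7, C2, an unlabelled central carbon, C1 and C9. The formal positive charge is drawn on that central carbon, which also bears the trifluoromethyl group. On one side of it, C7-C2 is drawn as a double bond; on the other side, C1-C9 is drawn as a double bond. What sits at the reacting atoms? C7 and C9 are the two ends of the chain, each a methylene end with two hydrogens. C2 carries one hydrogen. C1 carries a fluorine and no hydrogen. Which atoms have to meet? The two chain ends. C7-C9 forms, and it is the one new bond of this step. C7-C2 drops to a single bond, and C1-C9 drops to a single bond. Does anything break? Go through the connections and you will find every bond of the reactant's skeleton still in place: no atom leaves, and none moves from one carbon to another. So what is new in the product, `F[C:1]1=C(C(F)(F)F)[CH+:2][CH2:7][CH2:9]1`? You now have a five-membered ring, closed by C7-C9, a double bond drawn between C1 and the carbon that bears the trifluoromethyl group, and the formal positive charge drawn on C2. Geometries from B3LYP-D3(BJ)/def2-SVP; on them electronic energies in the gas phase, barriers from the reactant at its lowest located minimum. At M06-2X/def2-TZVP this step's barrier is 6.8 kcal/mol, at ωB97M-V/def2-TZVP 4.6 kcal/mol: a move by -2.2 kcal/mol. The 188 steps of its class computed alike show -1.2 kcal/mol in the median for that change, eight of ten between -1.7 kcal/mol and -0.8 kcal/mol: this step lies under the lower end of that span. What to allow for on a next step of this class computed alike: 0.5 kcal/mol around the barrier at M06-2X/def2-TZVP with the class's median added, as in eight of ten or more of these steps. For this step the sum is 5.6 kcal/mol and the barrier at ωB97M-V/def2-TZVP 4.6 kcal/mol: 1.0 kcal/mol apart, outside the allowance; with nothing added the two barriers lie 2.2 kcal/mol apart; this step is itself among the 188 steps counted.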